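Exam question: for the step `C[N+:1](=[CH2:3])[N-:8]C(=O)C(F)(F)F.CS(=O)(=O)[C:7](C)=[CH2:5]>>CS(=O)(=O)[C@@:7]1(C)[CH2:3][N:1](C)[N:8](C(=O)C(F)(F)F)[CH2:5]1`, where does the transition state lie on the path, and do the two new bonds change together or one after the other?

Answer. At the reactant end of the path stand the two partners. One is `C[N+:1](=[CH2:3])[N-:8]C(=O)C(F)(F)F`. Its N1 carries a methyl group and a formal positive charge and is double-bonded to the methylene carbon C3. Also bonded to N1 is N8, which carries a formal negative charge and a carbonyl group bearing a trifluoromethyl group. The other partner is `CS(=O)(=O)[C:7](C)=[CH2:5]`. Its C7 carries a methyl group and a methylsulfonyl group and is double-bonded to the methylene carbon C5.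

The step drawn here, read from left to right, is a 1,3-dipolar cycloaddition of an azomethine imine to an alkene.

Reading the two sides of the drawing, C3 must bind C7 and N8 must bind C5, so two bonds form, C3-C7 and N8-C5. In the same step C3-N1 drops to a single bond and C7-C5 drops to a single bond. The product, `CN1C[C@](C)(S(C)(=O)=O)CN1C(=O)C(F)(F)F`, holds a five-membered ring with two adjacent nitrogen atoms. The methyl group and the methylsulfonyl group share one ring carbon. The path followed here passes through the exo transition state.

The setting, unless another is named: electronic energy, B3LYP-D3(BJ)/def2-SVP, the gas phase; a barrier is measured from the complex of the two partners. Throughout, by bond order is meant the Wiberg bond order in the IAO basis, by charge the IAO charge. Along the path the bonds change in one stage.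

The pairs of atoms to look at are C3 with C7 and N8 with C5. 24% into the stretch of the path in which the bonds change, the electronic energy at B3LYP-D3(BJ)/def2-SVP in the gas phase stands at 7.3 kcal/mol above the complex of the two partners; C3-C7 is 2.73 Å long (bond order 0.08), N8-C5 is 2.41 Å long (0.13).

Where does the transition state lie? 55% of the stretch of the path in which the bonds change lies before the transition state. How high does that saddle point stand? It has a barrier of 11.8 kcal/mol above the complex of the two partners, in electronic energy at B3LYP-D3(BJ)/def2-SVP in the gas phase. Beside it stands a barrier of 15.5 kcal/mol above the complex of the two partners, in electronic energy at ωB97M-V/def2-TZVP//B3LYP-D3(BJ)/def2-SVP in the gas phase.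

How far have the bond changes come at the transition state? Judged by how far the bond changes have come at the transition state, 36% on average (under 40% early, over 60% late), the transition state is early; the per cent of the stretch says where it lies on the way, which is another measure. Do C3-C7 and N8-C5 change together or one after the other? Along the path N8-C5 and C3-C7 change together. And how do the two new bonds stand against each other at the transition state? At the transition state, N8-C5 and C3-C7 are about equally far along. Where on the stretch does each of them reach the midpoint of its change? C3-C7 reaches half of its change at 64% of the stretch of the path in which the bonds change, and N8-C5 reaches half of its change at 64% of that stretch.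

Then the same atoms again: C3 and C7, N8 and C5. 76% into the stretch of the path in which the bonds change, the electronic energy at B3LYP-D3(BJ)/def2-SVP in the gas phase stands at 4.6 kcal/mol above the complex of the two partners; C3-C7 is 1.95 Å long (bond order 0.67), N8-C5 is 1.88 Å long (0.66). At 76% of that stretch the path is not yet at its end: the energy there lies 34.1 kcal/mol above the minimum at the product end of the path. The calculation finds a reaction energy between the minima at the two ends of the path, in electronic energy at B3LYP-D3(BJ)/def2-SVP in the gas phase that comes to -29.5 kcal/mol.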